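The bonds at stake in the reaction `CCC/[C:9](=[N:4]\CC)[N:7](C)[C:6](C)=O>>CCC/[C:9]([N:4](CC)[C:6](C)=O)=[N:7]\C` are these: C6-N4 forms, and C6-N7 breaks. The step drawn here, read from left to right, is a 1,3-shift of an acyl group between the two nitrogens of an amidine.

The molecule on the left is an open chain with no ring anywhere in it. Its central carbon, C9, carries a propyl chain and two nitrogens. N4 is tied to C9 by a double bond and bears an ethyl group. N7 is tied to C9 by a single bond and bears a methyl group and an acetyl group. C6 is the carbonyl carbon of that acetyl group: it holds its oxygen by a double bond, its own methyl group, and N7 as its third partner. So N7 has three carbon neighbours and N4 has two.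

The acetyl group is what moves. C6-N7 breaks and C6-N4 forms, and C6 keeps its oxygen and its methyl group throughout. The chain N4, C9, N7 stays connected on both sides of the arrow, and its two bonds swap character: N7-C9 rises to a double bond and C9-N4 drops to a single bond. The propyl chain stays on C9, the ethyl group on N4 and the methyl group on N7.

One molecule goes in and one isomer comes out. The two nitrogens carry different alkyl groups, so the two sides are different compounds. What is new in the product, `CCC/[C:9](=[N:7]\C)[N:4](CC)[C:6](C)=O`, is that N4 bears the acetyl group beside its ethyl group, while N7 keeps its methyl group and is now the doubly bonded nitrogen.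

Gas phase, electronic energies, barriers from the reactant at its lowest located minimum; the geometries come from B3LYP-D3(BJ)/def2-SVP. Between B3LYP-D3(BJ)/def2-SVP and B3LYP-D3(BJ)/def2-TZVP this step's barrier moves by +0.4 kcal/mol: from 29.9 kcal/mol to 30.3 kcal/mol. The class's own record, 51 steps computed alike: a median move of +0.2 kcal/mol, eight of ten from -0.3 kcal/mol to +1.0 kcal/mol: this step lies inside that span. Between B3LYP-D3(BJ)/def2-SVP and B3LYP-D3(BJ)/def2-TZVP the class's median move is small, +0.2 kcal/mol: on a next step of this class computed alike it is the allowance that counts: 0.8 kcal/mol around the barrier at B3LYP-D3(BJ)/def2-SVP with the median added, as in eight of ten or more of these steps. For this step the sum is 30.1 kcal/mol and the barrier at B3LYP-D3(BJ)/def2-TZVP 30.3 kcal/mol: 0.2 kcal/mol apart, within the allowance; without the median added the miss is 0.4 kcal/mol; this step is itself among the 51 steps counted.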